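`COC[C@H:2]1[CH:8]=[CH:9][CH2:7][N:4]=[N:3]1`

Look first at the ring as drawn. It has six members, four carbons and two nitrogens. C2 carries the methoxymethyl group and sits between N3 and C8. At the other end of the azo unit, C7 is a plain methylene attached to N4. C8 and C9 share the ring double bond, and N3 and N4 share the other one.

What has to happen? C2-N3 breaks and C7-N4 breaks. C2-C8 rises to a double bond, C9-C7 rises to a double bond, and C8-C9 drops to a single bond. N4-N3 rises to a triple bond, and dinitrogen leaves the diene `C=C/C=C/COC` behind.

What would you predict from this alone? The forecaster pictured a cycloreversion, the reverse of a cycloaddition. It reasoned that six electrons would delocalize over the ring as the two carbon-nitrogen bonds stretched in concert. The forecaster argued that the growing stability of the departing dinitrogen should lower the saddle. It judged that the methoxymethyl group should change the barrier only slightly. The forecaster also reasoned that the triple bond and the conjugated diene should make the reaction strongly downhill.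

So how high is the climb? Barriers are counted from the reactant at its lowest located minimum; unless something else is named they are given in electronic energy, in the gas phase, at ωB97M-V/def2-TZVP//B3LYP-D3(BJ)/def2-SVP. You start from the bare saddle point, where the calculation gives an 11.6 kcal/mol barrier in electronic energy above the reactant at its lowest located minimum at ωB97M-V/def2-TZVP//B3LYP-D3(BJ)/def2-SVP in the gas phase. The blind forecast of 24.0 kcal/mol for the barrier in electronic energy above the reactant at its lowest located minimum at ωB97M-V/def2-TZVP//B3LYP-D3(BJ)/def2-SVP in the gas phase was 12.4 kcal/mol too high.

And the two ends of the reaction? Here the computed value is a -36.5 kcal/mol reaction energy in electronic energy between the separate, relaxed molecules of the two sides at ωB97M-V/def2-TZVP//B3LYP-D3(BJ)/def2-SVP in the gas phase. Concerning that balance, the blind forecast of -52.0 kcal/mol for the reaction energy in electronic energy between the separate, relaxed molecules of the two sides at ωB97M-V/def2-TZVP//B3LYP-D3(BJ)/def2-SVP in the gas phase was 15.5 kcal/mol too low.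

Now return to the barrier and change the kind of energy. With zero-point energy included, you have a 10.0 kcal/mol barrier in electronic energy with zero-point energy above the reactant at its lowest located minimum at ωB97M-V/def2-TZVP//B3LYP-D3(BJ)/def2-SVP in the gas phase. What about enthalpy? The calculation places a 10.1 kcal/mol barrier in enthalpy above the reactant at its lowest located minimum at ωB97M-V/def2-TZVP//B3LYP-D3(BJ)/def2-SVP in the gas phase. Free energy comes next, and the harmonic treatment yields a 9.9 kcal/mol barrier in free energy (harmonic, 1 atm) above the reactant at its lowest located minimum at ωB97M-V/def2-TZVP//B3LYP-D3(BJ)/def2-SVP in the gas phase.

What about the soft vibrations? In the treatment of low modes after Grimme, each vibration's entropy lies between that of a harmonic oscillator and that of a free rotor, and the softer the vibration, the closer it comes to the rotor, while zero-point energy and enthalpy stay harmonic. That treatment yields a 9.8 kcal/mol barrier in free energy (low modes after Grimme, 1 atm) above the reactant at its lowest located minimum at ωB97M-V/def2-TZVP//B3LYP-D3(BJ)/def2-SVP in the gas phase.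

The standard state remains. With the other standard state, the low-mode treatment gives a 9.8 kcal/mol barrier in free energy (low modes after Grimme, 1 M) above the reactant at its lowest located minimum at ωB97M-V/def2-TZVP//B3LYP-D3(BJ)/def2-SVP in the gas phase. Its harmonic counterpart is a 9.9 kcal/mol barrier in free energy (harmonic, 1 M) above the reactant at its lowest located minimum at ωB97M-V/def2-TZVP//B3LYP-D3(BJ)/def2-SVP in the gas phase.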